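How far along its path does the saddle point of this step lie, and how does that compare with other steps of its kind?

Let us begin at the reactant end of the path, before any bond has started to change, with the two molecules still separate and each as drawn: `O=c1o[cH:4][cH:6][cH:9][c:7]1C(F)(F)F.CN(C)C(=O)[C:5]#[CH:2]>>CN(C)C(=O)[C:5]1=[CH:2][C@H:4]2OC(=O)[C@:7]1(C(F)(F)F)[CH:9]=[CH:6]2`.

The step drawn here, read from left to right, is a Diels-Alder reaction of a 2-pyrone with an alkyne.

Take the ring molecule, `O=c1o[cH:4][cH:6][cH:9][c:7]1C(F)(F)F`, as your starting point. It is a six-membered ring of five carbons and one oxygen. One ring carbon, which has no label, carries the carbonyl oxygen and stands between the ring oxygen and C7. C7 bears the trifluoromethyl group and no hydrogen. Going on round the ring from C7 you meet C9, C6 and C4, each with one hydrogen, and C4 closes the ring at the ring oxygen. As drawn, the ring has two carbon-carbon double bonds, C7-C9 and C6-C4, with the single bond C9-C6 between them.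

The other molecule, `[CH:2]#[C:5]C(=O)N(C)C`, is the alkyne. Its triple bond joins C5 and C2. C5 carries the dimethylamide group, attached through that group's carbonyl carbon. C2 is the end of the chain and carries one hydrogen.

Now read across the arrow. Two bonds form, C7-C5 and C4-C2. C7, with its trifluoromethyl group and the carbonyl carbon next to it, joins C5, the alkyne carbon with the dimethylamide group. C4, with its hydrogen and the ring oxygen next to it, joins C2, the alkyne carbon with the hydrogen. No bond breaks in this step as drawn.

The remaining bonds change in order. C9-C6 rises to a double bond, C7-C9 drops to a single bond, and C6-C4 drops to a single bond. C5-C2, a triple bond in the alkyne, stands as a double bond in the product, `CN(C)C(=O)C1=C[C@@H]2C=C[C@@]1(C(F)(F)F)C(=O)O2`.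

In that product C7 is bonded to four carbons: the trifluoromethyl carbon, the carbonyl carbon, C9 and C5. C4 is bonded to its hydrogen, the ring oxygen, C6 and C2. The carbonyl carbon and the ring oxygen now form a bridge between C7 and C4. C5 still bears the dimethylamide group, and C2 still bears its hydrogen.

A bond's progress is the share made of its change in Wiberg bond order from end to end of the path; the energies, electronic, in the gas phase, at B3LYP-D3(BJ)/def2-SVP, count from the complex of the two partners.

26.2 kcal/mol up to the saddle point, -24.9 kcal/mol from end to end of the path.

The saddle point in numbers: C7-C5 2.55 Å (bond order 0.22) and C4-C2 1.99 Å (bond order 0.46).

The 234 steps of its class, computed alike, have a median of 33% for how far the two forming bonds have come at the saddle point, and eight of ten lie between 31% and 35%; here it is 35% on the mean: this step lies at the upper edge of that span, within a point of its end.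

Of these steps the half with a reaction energy of -32.0 kcal/mol or under has its saddle points at a median of 32%, the other half at 34%: in this class the bonds have come less far at the saddle points of the more downhill steps; this step is of the less downhill half.

Its class beside two others computed alike, in the order of their median reaction energies; each gives that median and the median of how far the bonds have come at the saddle points: 186 steps of the kind a hydride shift from boron to carbon in the Lewis adduct of a borane and a carbonyl compound: -37.5 kcal/mol, 10%; this step's own class, 234 steps: -32.0 kcal/mol, 33%; 125 steps of the kind an uncatalysed transfer of two hydrogens from an alcohol to a carbonyl group: +6.0 kcal/mol, 51%.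

Eight of ten or more of the steps of this step's class keep within 2 points of its median; allow for as much on a next step of the class; less far the more downhill that next step is.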